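Bonds first, in `C[C:3]1=[CH:1][CH2:4][S:2][CH:7]=[CH:9]1>>C/[C:3]([CH:1]=[CH2:4])=[CH:9]/[CH:7]=[S:2]`: S2-C4 has to break, and no new bond has to form between atoms that were apart. S2-C7, C4-C1 and C3-C9 each rise to a double bond, and C1-C3 and C9-C7 each drop to a single bond.

As drawn, from left to right, this step is a six-electron ring opening of a 2H-thiopyran, in which the bond from sulfur to the saturated ring carbon breaks, to an open-chain thiocarbonyl compound with a cis middle double bond.

A sceptic asks what "the barrier" of this step refers to. What kind of energy is meant? Counted from where? Which level of theory, and which medium? How far does the number move when any of these changes? A convention has to come before the first value: unless the sentence names something else, read every energy as electronic energy at ωB97M-V/def2-TZVP on geometries from B3LYP-D3(BJ)/def2-SVP in the gas phase and every barrier as measured from the reactant at its lowest located minimum. On that footing, the ring opening faces a 31.5 kcal/mol barrier at ωB97M-V/def2-TZVP//B3LYP-D3(BJ)/def2-SVP in the gas phase, in electronic energy, above the reactant at its lowest located minimum.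

That figure describes a motionless molecule, and the next thing to know is what happens to it once vibrations count. Zero-point energy is the vibrational energy that a molecule retains even in its lowest vibrational state. Counting that term, the ring opening faces a 30.1 kcal/mol barrier at ωB97M-V/def2-TZVP//B3LYP-D3(BJ)/def2-SVP in the gas phase, in electronic energy with zero-point energy, above the reactant at its lowest located minimum. Enthalpy brings a 30.2 kcal/mol barrier at ωB97M-V/def2-TZVP//B3LYP-D3(BJ)/def2-SVP in the gas phase, in enthalpy, above the reactant at its lowest located minimum. Free energy enters next with a 29.7 kcal/mol barrier at ωB97M-V/def2-TZVP//B3LYP-D3(BJ)/def2-SVP in the gas phase, in free energy (harmonic, 1 atm), above the reactant at its lowest located minimum, and the other standard state gives a 29.7 kcal/mol barrier at ωB97M-V/def2-TZVP//B3LYP-D3(BJ)/def2-SVP in the gas phase, in free energy (harmonic, 1 M), above the reactant at its lowest located minimum. The Grimme treatment of the low modes gives a 29.9 kcal/mol barrier at ωB97M-V/def2-TZVP//B3LYP-D3(BJ)/def2-SVP in the gas phase, in free energy (low modes after Grimme, 1 atm), above the reactant at its lowest located minimum, and its counterpart at the other standard state is a 29.9 kcal/mol barrier at ωB97M-V/def2-TZVP//B3LYP-D3(BJ)/def2-SVP in the gas phase, in free energy (low modes after Grimme, 1 M), above the reactant at its lowest located minimum.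

What if the structures stay as they are and only the method that prices them changes? Side by side, keeping the structures of the saddle point and of the minima on both sides as B3LYP-D3(BJ)/def2-SVP gave them, the barrier in electronic energy above the reactant at its lowest located minimum in the gas phase is 23.9 kcal/mol at B3LYP-D3(BJ)/def2-SVP, 23.4 kcal/mol at B3LYP-D3(BJ)/6-31G(d), 30.5 kcal/mol at M06-2X/def2-TZVP, 29.2 kcal/mol at PBE0-D3(BJ)/def2-TZVP and 31.5 kcal/mol at ωB97M-V/def2-TZVP. Each change then needs stating on its own terms. For the first of them, in electronic energy in the gas phase, the change from B3LYP-D3(BJ)/def2-SVP to M06-2X/def2-TZVP//B3LYP-D3(BJ)/def2-SVP raises the barrier, counted from the reactant at its lowest located minimum, by 6.6 kcal/mol. The second comparison runs the same way: in electronic energy in the gas phase, the change from B3LYP-D3(BJ)/def2-SVP to PBE0-D3(BJ)/def2-TZVP//B3LYP-D3(BJ)/def2-SVP raises the barrier, counted from the reactant at its lowest located minimum, by 5.3 kcal/mol. The third concerns a change of basis set: in electronic energy in the gas phase, the change from B3LYP-D3(BJ)/def2-SVP to B3LYP-D3(BJ)/6-31G(d)//B3LYP-D3(BJ)/def2-SVP moves the barrier, counted from the reactant at its lowest located minimum, by 0.5 kcal/mol: the two values count as about the same.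

One question remains about the surroundings: does a continuum around the molecule move the saddle point relative to the ring? For the first model, going from the gas phase to a conductor-like polarizable continuum model of acetonitrile at B3LYP-D3(BJ)/def2-SVP, in electronic energy, moves the barrier, counted from the reactant at its lowest located minimum, by 0.4 kcal/mol: the two values count as about the same. With the second model of that solvent, going from the gas phase to the SMD (solvation model based on density) continuum model of acetonitrile at B3LYP-D3(BJ)/def2-SVP, in electronic energy, moves the barrier, counted from the reactant at its lowest located minimum, by 0.2 kcal/mol: the two values count as about the same. Turning to the other solvent, going from the gas phase to a conductor-like polarizable continuum model of toluene at B3LYP-D3(BJ)/def2-SVP, in electronic energy, moves the barrier, counted from the reactant at its lowest located minimum, by 0.2 kcal/mol: the two values count as about the same. Its second model completes the set: going from the gas phase to the SMD (solvation model based on density) continuum model of toluene at B3LYP-D3(BJ)/def2-SVP, in electronic energy, moves the barrier, counted from the reactant at its lowest located minimum, by 0.1 kcal/mol: the two values count as about the same.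

Where does the step lead? The open chain stands at a reaction energy of 20.8 kcal/mol at B3LYP-D3(BJ)/def2-SVP in the gas phase, in electronic energy, between the minima at the two ends of the path. The calculation also gives a reaction energy of 26.4 kcal/mol at ωB97M-V/def2-TZVP//B3LYP-D3(BJ)/def2-SVP in the gas phase, in electronic energy, between the minima at the two ends of the path.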